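Notes to self on one ketone swap. The reaction as drawn: `C[CH2:8][OH:2].FC(F)[C:4](C1CC1)=[O:3]>>C[CH:8]=[O:2].FC(F)[C@H:4](C1CC1)[OH:3]`.

Reading it: the alcohol `C[CH2:8][OH:2]` gives up two hydrogens, H8 from C8 and H2 from O2. The ketone `[O:3]=[C:4](C(F)F)C1CC1` takes both, the former H8 on the carbonyl carbon C4 and the former H2 on the carbonyl oxygen O3. So H8-C4 and H2-O3 form, H8-C8 and O2-H2 break, C4-O3 drops to a single bond, and C8-O2 rises to a double bond. The products are `CC=O` and the alcohol `O[C@H](C(F)F)C1CC1`.

The other member uses the same alcohol with the ketone `[O:3]=[C:4](C1CC1)C1CC1`. There C4 carries two cyclopropyl rings, each a three-membered carbon ring. In the difluoromethyl member C4 carries one cyclopropyl ring and one difluoromethyl group, whose carbon bears two fluorines and a hydrogen. The one change therefore sits directly on C4, an atom that gains a bond. Nothing on C8 or O2 differs between the two.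

What would one expect from the structures alone? The forecaster reasoned that everything would hang on how electrophilic C4 is. The forecaster pictured H8 arriving at C4 with hydridic character, and it thought a more electron-poor carbonyl carbon would give a lower barrier. The forecaster argued that cyclopropyl groups would donate electron density into the carbonyl; with two of them the ketone should be a deactivated acceptor. The forecaster expected the two fluorines to pull strongly on the carbonyl and make C4 markedly more electrophilic. The forecaster concluded that the difluoromethyl member would have the lower barrier, and it guessed a size for the gap as well.

What follows is electronic energy at ωB97M-V/def2-TZVP on geometries from B3LYP-D3(BJ)/def2-SVP in the gas phase, with each barrier counted from the separated molecules, wherever nothing else is named. As to direction, the blind forecast that the difluoromethyl member would have the lower barrier holds: the barrier in electronic energy above the separated molecules at ωB97M-V/def2-TZVP//B3LYP-D3(BJ)/def2-SVP in the gas phase for the cyclopropyl member, 31.7 kcal/mol, is higher than that for the difluoromethyl member, 27.9 kcal/mol. Between the two members, the barrier in electronic energy above the separated molecules at ωB97M-V/def2-TZVP//B3LYP-D3(BJ)/def2-SVP in the gas phase of the cyclopropyl member lies 3.8 kcal/mol above that of the difluoromethyl member. The blind forecast of 5.0 kcal/mol for the gap by which the difluoromethyl member would lie below the other, both barriers taken in electronic energy above the separated molecules at ωB97M-V/def2-TZVP//B3LYP-D3(BJ)/def2-SVP in the gas phase, came out 1.2 kcal/mol too large, which counts as a hit.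

Now the transition states, bond by bond. The swapped group stands on C4. The bonds to ask about next are the two that share H8, namely H8-C4 and H8-C8. The bond orders are of Wiberg's kind, in the IAO basis, at B3LYP-D3(BJ)/def2-SVP. At the transition state of the difluoromethyl member, H8-C4, H2-O3, H8-C8 and O2-H2 are about equally far along. H8-C8 and H8-C4 are about equally far along at the transition state of the cyclopropyl member. Side by side, the two members are about the same in the mean share of their change in bond order that the four forming and breaking bonds have made, the share of its change in bond order that H8-C4 has made, the share of its change in bond order that H8-C8 has made and the synchronicity, all at the transition state. For the place of the saddle point on the path, the transition state is central in both members.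

Then the oxygen end, where H2 passes from O2 to O3. On the forming side, the share of its change in bond order that H2-O3 has made at the transition state of the difluoromethyl member, 50%, is smaller than that at the transition state of the cyclopropyl member, 58%. On the breaking side, the share of its change in bond order that O2-H2 has made at the transition state of the difluoromethyl member, 49%, is smaller than that at the transition state of the cyclopropyl member, 57%. Within the cyclopropyl member, H2-O3 and O2-H2 are about equally far along at the transition state of the cyclopropyl member.

Where the step ends: the reaction energy in electronic energy between the separate, relaxed molecules of the two sides at ωB97M-V/def2-TZVP//B3LYP-D3(BJ)/def2-SVP in the gas phase for the cyclopropyl member, 9.2 kcal/mol, is higher than that for the difluoromethyl member, -0.4 kcal/mol.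

Last note on the barriers: the barrier in electronic energy above the separated molecules at B3LYP-D3(BJ)/def2-SVP in the gas phase for the cyclopropyl member, 22.9 kcal/mol, is higher than that for the difluoromethyl member, 18.6 kcal/mol.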